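What can be read off the drawing before any energy is asked for? The reactant `Clc1ccccc1[C:4]([CH2:5][CH2:7][CH:2]=[CH2:3])=[CH2:8]` is a chain with a terminal double bond at each end. C4 carries a chlorophenyl ring, with the chlorine on the ring carbon next to the point of attachment, and C4 also bears the methylene C8. The other alkene is C2 with its methylene C3. Between the two alkenes lie C5 and C7. C3-C8 forms and C7-C5 breaks. C2-C7 rises to a double bond, and so does C5-C4. C3-C2 drops to a single bond, and so does C4-C8. The reacting atoms make a ring of six at the saddle point, and its shape is a boat. The product `C=CCCC(=C)c1ccccc1Cl` has the same connectivity as the starting molecule.

What would one say without a computer? The forecaster reasoned that a reaction giving back the same molecule should have no energy change between the two sides. For the barrier, the forecaster reasoned from the unsubstituted parent passing through a chair. It thought that a boat should lie above that chair. The aryl group on C4 was expected to stabilise the delocalised saddle point and to take something off the barrier. The chlorine was expected to leave the barrier almost untouched.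

Which number is meant by the barrier? The convention comes before any value: barriers are counted from the reactant at its lowest located minimum; unless something else is named they are given in electronic energy, in the gas phase, at ωB97M-V/def2-TZVP//B3LYP-D3(BJ)/def2-SVP. For this boat saddle point the calculation finds a barrier of 45.7 kcal/mol in electronic energy above the reactant at its lowest located minimum at ωB97M-V/def2-TZVP//B3LYP-D3(BJ)/def2-SVP in the gas phase. On the height of the climb: the blind forecast of 38.0 kcal/mol for the barrier in electronic energy above the reactant at its lowest located minimum at ωB97M-V/def2-TZVP//B3LYP-D3(BJ)/def2-SVP in the gas phase was 7.7 kcal/mol too low. The blind forecast of 0.0 kcal/mol for the reaction energy in electronic energy between the separate, relaxed molecules of the two sides at ωB97M-V/def2-TZVP//B3LYP-D3(BJ)/def2-SVP in the gas phase was exactly right, which counts as a hit.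

What has to be known next is the kind of energy. Zero-point energy is the vibrational energy that a molecule keeps even in its lowest vibrational state. With it included, the same saddle point shows a barrier of 44.8 kcal/mol in electronic energy with zero-point energy above the reactant at its lowest located minimum at ωB97M-V/def2-TZVP//B3LYP-D3(BJ)/def2-SVP in the gas phase. For the enthalpy, going from electronic energy to enthalpy at B3LYP-D3(BJ)/def2-SVP in the gas phase lowers the barrier, counted from the reactant at its lowest located minimum, by 1.6 kcal/mol. The harmonic free energy comes out as a barrier of 46.3 kcal/mol in free energy (harmonic, 1 atm) above the reactant at its lowest located minimum at ωB97M-V/def2-TZVP//B3LYP-D3(BJ)/def2-SVP in the gas phase.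

What do other levels make of the same geometries? Side by side, with the saddle point and the minima on both sides kept as optimised at B3LYP-D3(BJ)/def2-SVP, the barrier in electronic energy above the reactant at its lowest located minimum in the gas phase comes to 39.3 kcal/mol at B3LYP-D3(BJ)/def2-SVP, 41.4 kcal/mol at B3LYP/6-31G(d), 43.2 kcal/mol at M06-2X/6-311+G(d,p), 46.2 kcal/mol at ωB97X-D/6-311+G(d,p) and 45.7 kcal/mol at ωB97M-V/def2-TZVP. One question on the kind of energy is still open, namely the treatment of the low modes and the standard state, and there the computed value is a barrier of 45.7 kcal/mol in free energy (low modes after Grimme, 1 M) above the reactant at its lowest located minimum at ωB97M-V/def2-TZVP//B3LYP-D3(BJ)/def2-SVP in the gas phase.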